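Read off the drawing, `[CH:4]#[N+:5][NH-:2].COC(OC)[CH:6]=[C:8](C)C>>COC(OC)[C@H:6]1[NH:2][N:5]=[CH:4][C:8]1(C)C` puts two methyl groups on C8 of the alkene and a carbon bearing two methoxy groups on C6, while C6 keeps one hydrogen. In the three-atom partner, C4 is bonded to N5 and N5 to N2. N5 carries a formal positive charge and N2 a formal negative one, and C4 and N2 each bear one hydrogen. Two bonds form, C4-C8 and N2-C6, and a ring of five atoms closes. C8-C6 drops to a single bond, and C4-N5 drops from a triple to a double bond.

As drawn, from left to right, this step is a 1,3-dipolar cycloaddition of a nitrile imine to an alkene.

The forecaster reasoned that a quaternary ring carbon at C8 would raise the barrier above that of a simple monosubstituted alkene. It judged that orbital effects would give little help. It assumed that the group on C6 would have only a slight influence. The forecaster reasoned that turning two pi bonds into two sigma bonds would release a great deal of energy. It expected the lost delocalisation of the dipole to take some of this back. The forecaster expected the substituted ring to take back some more.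

For the energies that follow, unless something else is named, barriers are counted from the separated molecules and given in electronic energy, in the gas phase, at ωB97M-V/def2-TZVP//B3LYP-D3(BJ)/def2-SVP. The calculation arrives at a 9.5 kcal/mol barrier above the separated molecules, in electronic energy at ωB97M-V/def2-TZVP//B3LYP-D3(BJ)/def2-SVP in the gas phase. The blind forecast of 19.0 kcal/mol for the barrier in electronic energy above the separated molecules at ωB97M-V/def2-TZVP//B3LYP-D3(BJ)/def2-SVP in the gas phase came out 9.5 kcal/mol too high.

The zero-point correction leads to a 10.9 kcal/mol barrier above the separated molecules, in electronic energy with zero-point energy at ωB97M-V/def2-TZVP//B3LYP-D3(BJ)/def2-SVP in the gas phase. Next comes a 10.2 kcal/mol barrier above the separated molecules, in enthalpy at ωB97M-V/def2-TZVP//B3LYP-D3(BJ)/def2-SVP in the gas phase. The free energy opens with a 23.3 kcal/mol barrier above the separated molecules, in free energy (harmonic, 1 atm) at ωB97M-V/def2-TZVP//B3LYP-D3(BJ)/def2-SVP in the gas phase. Treating the low modes differently yields a 23.5 kcal/mol barrier above the separated molecules, in free energy (low modes after Grimme, 1 atm) at ωB97M-V/def2-TZVP//B3LYP-D3(BJ)/def2-SVP in the gas phase.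

A standard state names the reference concentration at which each species enters a free energy. Changing it gives a 21.4 kcal/mol barrier above the separated molecules, in free energy (harmonic, 1 M) at ωB97M-V/def2-TZVP//B3LYP-D3(BJ)/def2-SVP in the gas phase. With the low modes treated as before, the figure is a 21.6 kcal/mol barrier above the separated molecules, in free energy (low modes after Grimme, 1 M) at ωB97M-V/def2-TZVP//B3LYP-D3(BJ)/def2-SVP in the gas phase. On the geometry's own level, at B3LYP-D3(BJ)/def2-SVP in the gas phase, free energy (harmonic, 1 M) in place of electronic energy raises the barrier, counted from the separated molecules, by 11.9 kcal/mol.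

The method is the other thing that varies here. Keeping the structures of the saddle point and of the minima on both sides as B3LYP-D3(BJ)/def2-SVP gave them, the barrier in electronic energy above the separated molecules in the gas phase is 6.3 kcal/mol at B3LYP-D3(BJ)/def2-SVP, 11.0 kcal/mol at M06-2X/def2-TZVP, 6.1 kcal/mol at PBE0-D3(BJ)/def2-SVP, 8.4 kcal/mol at PBE0-D3(BJ)/def2-TZVP and 9.5 kcal/mol at ωB97M-V/def2-TZVP. Measured against the geometry's own level, in electronic energy in the gas phase, the change from B3LYP-D3(BJ)/def2-SVP to M06-2X/def2-TZVP//B3LYP-D3(BJ)/def2-SVP raises the barrier, counted from the separated molecules, by 4.7 kcal/mol. In electronic energy in the gas phase, the change from B3LYP-D3(BJ)/def2-SVP to PBE0-D3(BJ)/def2-SVP//B3LYP-D3(BJ)/def2-SVP moves the barrier, counted from the separated molecules, by 0.2 kcal/mol: the two values count as about the same. In electronic energy in the gas phase, the change from B3LYP-D3(BJ)/def2-SVP to PBE0-D3(BJ)/def2-TZVP//B3LYP-D3(BJ)/def2-SVP raises the barrier, counted from the separated molecules, by 2.1 kcal/mol.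

The step ends with a -53.6 kcal/mol reaction energy between the minima at the two ends of the path, in electronic energy at B3LYP-D3(BJ)/def2-SVP in the gas phase. The calculation also yields a -61.8 kcal/mol reaction energy between the minima at the two ends of the path, in electronic energy at ωB97M-V/def2-TZVP//B3LYP-D3(BJ)/def2-SVP in the gas phase. The step further shows a -68.6 kcal/mol reaction energy between the separate, relaxed molecules of the two sides, in electronic energy at ωB97M-V/def2-TZVP//B3LYP-D3(BJ)/def2-SVP in the gas phase. As for the energy of the whole step, the blind forecast of -42.0 kcal/mol for the reaction energy in electronic energy between the separate, relaxed molecules of the two sides at ωB97M-V/def2-TZVP//B3LYP-D3(BJ)/def2-SVP in the gas phase came out 26.6 kcal/mol too high.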